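My page shows `[C-:7]#[O+:8].[H]/N=C(/N)[C:6](=O)[OH:3]>>[H]/N=C(/N)[C:6](=O)[C:7](=[O:8])[OH:3]`.

The forecaster thought of an insertion of carbon monoxide into the carbon-oxygen single bond of the acid group. It reasoned that C7 would attack C6 as a nucleophile. It reasoned that O3 would migrate from C6 onto C7 in the same move. The forecaster judged carbon monoxide a poor nucleophile toward an uncharged carbonyl. The forecaster judged a hydroxyl group a poor migrating group too. It assumed that no catalyst, metal or proton shuttle would be there to help. The forecaster concluded that the insertion would have to pay for its bond reorganization in a three-membered arrangement. It inferred that this bill would fix the height of the barrier. At the saddle point, C6-O3 should be stretched past a normal single bond. C7-O3 should be partly formed at a similar distance. O3 should sit roughly midway between the two carbons. The forecaster inferred a central transition state from those two lengths.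

Now I go back to the drawing and read it for myself. Partner A is `[C-:7]#[O+:8]`, which bears C7 and O8, and partner B is `[H]/N=C(/N)[C:6](=O)[OH:3]`, which bears O3 and C6. C7-C6 forms. C7-O3 forms. C6-O3 breaks. That makes two bonds formed and one broken. I commit to that list. O8 stays on C7 and becomes the carbonyl oxygen of the new acid group. C6 keeps its own carbonyl oxygen and its link to the carbon that bears the two nitrogens. The atoms C6, C7 and O3 make the three-membered ring of the transition state, and C7-O8 lies outside it.

I begin with the bond that must break. In the calculation, the acid group starts with a C6-O3 distance of 1.35 Å at the reactant end of the path. Then comes a C6-O3 distance of 1.73 Å at the transition state. The forecast of 1.85 Å for C6-O3 is 0.12 Å longer than the calculated value and counts as a hit.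

I take the oxygen's new bond next. The computed path has a C7-O3 distance of 1.91 Å and a C7-O3 distance of 1.35 Å at the product end of the path. The blind forecast of 1.80 Å for C7-O3 at the transition state is 0.11 Å shorter than the calculated value and counts as a hit. I set the two oxygen bonds side by side. C6-O3 at the transition state, 1.73 Å, is shorter than C7-O3, 1.91 Å.

The third bond is the new carbon-carbon link. Here I find a C7-C6 distance of 1.57 Å at the transition state and a C7-C6 distance of 1.54 Å at the product end of the path.

Distances are one measure. Next I weigh the bonds by their electrons. Charges are IAO charges and bond orders are Wiberg bond orders in the IAO basis, at B3LYP-D3(BJ)/def2-SVP. The saddle point carries C7-C6 with a bond order of 0.79 at the transition state, C7-O3 with a bond order of 0.38 and C6-O3 with a bond order of 0.48. For the carbon monoxide link itself, I note C7-O8 with a bond order of 2.27.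

How far has each bond come? C7-C6 has covered 90% of the way to its product bond order. C6-O3 has covered 56% of the way to its product bond order. C7-O3 has covered 35% of the way to its product bond order. The three forming and breaking bonds have made 60% of their change in bond order on average.

On the position of the saddle point, the blind forecast that the transition state would be central does not hold: the saddle point is late. The path runs in one stage. For the sequence, along the path C7-C6 changes before C6-O3, and along the path C7-O3 lags behind C6-O3.

Now the energies. Unless something else is named, an energy here is an electronic energy at M06-2X/def2-TZVP on geometries from B3LYP-D3(BJ)/def2-SVP in the gas phase, and a barrier is counted from the separated molecules.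

Which way does charge run? I go to the frontier orbitals. Partner A has the HOMO of partner A at -10.3 eV at B3LYP-D3(BJ)/def2-SVP and the LUMO of partner A at -0.8 eV at B3LYP-D3(BJ)/def2-SVP. Partner B has the HOMO of partner B at -6.7 eV at B3LYP-D3(BJ)/def2-SVP and the LUMO of partner B at -1.3 eV at B3LYP-D3(BJ)/def2-SVP. The gap from the HOMO of partner B to the LUMO of partner A at B3LYP-D3(BJ)/def2-SVP, 5.9 eV, is smaller than the gap from the HOMO of partner A to the LUMO of partner B at B3LYP-D3(BJ)/def2-SVP, 9.0 eV. Partner A has given up 0.27 e of charge at the transition state, and partner B has taken up 0.27 e of charge at the transition state.

I check that atom by atom. The carbon of carbon monoxide shows a charge of 0.17 e on C7 at the reactant end of the path and a charge of 0.45 e on C7 at the transition state. The acid carbon shows a charge of 0.49 e on C6 at the reactant end of the path and a charge of 0.38 e on C6 at the transition state. The hydroxyl oxygen shows a charge of -0.47 e on O3 at the reactant end of the path and a charge of -0.59 e on O3 at the transition state.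

Who pays for the reshaping? I split the bill between the two molecules. The electronic distortion energy of partner B at B3LYP-D3(BJ)/def2-SVP in the gas phase, 42.5 kcal/mol, is larger than that of partner A, 0.2 kcal/mol. Next in the ledger stands an electronic interaction energy of 8.3 kcal/mol between the two distorted partners at the transition state at B3LYP-D3(BJ)/def2-SVP in the gas phase.

Last comes the climb itself. A first figure is a barrier of 50.9 kcal/mol in electronic energy above the separated molecules at B3LYP-D3(BJ)/def2-SVP in the gas phase. The figure I commit to is a barrier of 58.7 kcal/mol in electronic energy above the separated molecules at M06-2X/def2-TZVP//B3LYP-D3(BJ)/def2-SVP in the gas phase. The blind forecast of 52.0 kcal/mol for the barrier in electronic energy above the separated molecules at M06-2X/def2-TZVP//B3LYP-D3(BJ)/def2-SVP in the gas phase lies 6.7 kcal/mol under the calculated value.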